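Start with what you can read straight off the drawing. One molecule is `[CH:4]#[N+:8][CH2-:6]`. Its three heavy atoms form a chain: C4 carries one hydrogen, N8 in the middle carries the positive charge and no hydrogen, and C6 is a methylene end with the negative charge. The other molecule is `CN(C)C(=O)[CH:2]=[CH2:5]`. C5 is its terminal methylene, while C2 carries one hydrogen and the dimethylamide group, joined through the carbonyl carbon.

What can these two do? The two ends of one molecule, C4 and C6, must find the two ends of the other, C2 and C5, and you can pair them in two ways. Path 2 is `[CH:4]#[N+:8][CH2-:6].CN(C)C(=O)[CH:2]=[CH2:5]>>CN(C)C(=O)[C@H:2]1[CH:4]=[N:8][CH2:6][CH2:5]1`: C4-C2 forms and C6-C5 forms. Path 1 is `[CH:4]#[N+:8][CH2-:6].CN(C)C(=O)[CH:2]=[CH2:5]>>CN(C)C(=O)[C@H:2]1[CH2:6][N:8]=[CH:4][CH2:5]1`: C4-C5 forms and C6-C2 forms. On each path C2-C5 drops to a single bond and C4-N8 drops to a double bond. Each product is a ring of five atoms holding one carbon-nitrogen double bond: `CN(C)C(=O)[C@H:2]1[CH:4]=[N:8][CH2:6][CH2:5]1` on path 2 and `CN(C)C(=O)[C@@H:2]1[CH2:5][CH:4]=[N:8][CH2:6]1` on path 1. Where do they differ? Look at the neighbours of the carbon with the amide. In the path 2 product C2 is bonded to C4, the carbon of that double bond. In the path 1 product C2 is bonded to C6, a ring methylene, and C4 is bonded to C5.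

Which pairing should have the lower barrier? The forecaster reasoned that C5 would be the electrophilic end of the alkene because attack there would leave negative charge on C2 beside the carbonyl. It reasoned that the chain would be bent and that its outward-reaching occupied orbital would have its largest lobe on C4. It judged that C4 would be the better nucleophilic end and that C6 would close the ring onto C2. The forecaster expected that pairing C4 with C5 and C6 with C2 on path 1 would give the lower barrier.

What follows is electronic energy at ωB97M-V/def2-TZVP on geometries from B3LYP-D3(BJ)/def2-SVP in the gas phase, with each barrier counted from the separated molecules, wherever nothing else is named. The blind forecast that path 1 would have the lower barrier does not hold: the barrier in electronic energy above the separated molecules at ωB97M-V/def2-TZVP//B3LYP-D3(BJ)/def2-SVP in the gas phase on path 2, 1.5 kcal/mol, and that on path 1, 0.5 kcal/mol, are about the same.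

Now walk each path to its saddle point. One shape word applies to both: s-cis, with the oxygen of the non-reacting carbonyl group on the same side of its bond to C2 as the double bond C2-C5. Take path 2 and put a ruler on its two new bonds. C4-C2 at the transition state of path 2, 2.51 Å, is longer than C6-C5, 2.35 Å. Next come the bond orders. The bond orders are of Wiberg's kind, in the IAO basis, at B3LYP-D3(BJ)/def2-SVP. C4-C2 has covered 20% of the way to its product bond order at the transition state of path 2, and C6-C5 has covered 28% of the way to its product bond order.

Now do the same for the other pairing. C6-C2 at the transition state of path 1, 2.72 Å, is longer than C4-C5, 2.29 Å. C4-C5 has covered 28% of the way to its product bond order at the transition state of path 1, and C6-C2 has covered 16% of the way to its product bond order. And where do these saddle points sit along the way? The transition state is early in both paths.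

Back to the energies, with both paths in view. The barrier in electronic energy above the separated molecules at ωB97M-V/def2-TZVP//B3LYP-D3(BJ)/def2-SVP in the gas phase of path 1 and that of path 2 lie 1.0 kcal/mol apart, which counts as about the same. Path 1 and path 2 lie too close to name a winner.

You can also read the barrier from the calculation that supplied the geometries, for each pairing in turn. It comes to a -1.0 kcal/mol barrier in electronic energy above the separated molecules at B3LYP-D3(BJ)/def2-SVP in the gas phase on path 2. The rival pairing comes to a -2.0 kcal/mol barrier in electronic energy above the separated molecules at B3LYP-D3(BJ)/def2-SVP in the gas phase on path 1.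

And what about the two rings at the end of the journey? The reaction energy in electronic energy between the separate, relaxed molecules of the two sides at ωB97M-V/def2-TZVP//B3LYP-D3(BJ)/def2-SVP in the gas phase on path 1, -77.9 kcal/mol, is lower than that on path 2, -76.7 kcal/mol.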